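`C[C:1](=[O:6])[C:8](O)=[C:3](C)C`

Four atoms, C1, O6, C3 and C8, make up the ring in which the bonds change at the saddle point. In the reactant `C[C:1](=[O:6])[C:8](O)=[C:3](C)C` the chain runs from the carbonyl oxygen O6 through C1 and C8 to the alkene carbon C3, which carries two methyl groups; C8 bears the hydroxyl group and C1 a methyl group. In the product `C[C:1]1=[C:8](O)[C:3](C)(C)[O:6]1` the two ends of this chain are joined. The bond C3-O6 forms. C3-C8 drops to a single bond, C8-C1 rises to a double bond, and C1-O6 drops to a single bond. The product as drawn is a cyclic enol ether that holds one oxygen and three carbons in its ring.

The saddle point and the minima on both sides of it were optimised at B3LYP-D3(BJ)/def2-SVP in the gas phase; every other level enters as a single point on those structures. Two questions are open. How high is the barrier of this ring closure? By how much does the number differ when the energy is taken at another level?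

A convention comes before any energy: what follows is electronic energy at B3LYP-D3(BJ)/def2-SVP in the gas phase wherever nothing else is named, with each barrier counted from the minimum at the reactant end of the path. For the ring closure the calculation finds a 54.2 kcal/mol barrier in electronic energy above the minimum at the reactant end of the path at B3LYP-D3(BJ)/def2-SVP in the gas phase. With the dispersion term left out, the closure has a 54.2 kcal/mol barrier in electronic energy above the minimum at the reactant end of the path at B3LYP/def2-SVP//B3LYP-D3(BJ)/def2-SVP in the gas phase. The next level assigns to the same step a 55.8 kcal/mol barrier in electronic energy above the minimum at the reactant end of the path at M06-2X/def2-TZVP//B3LYP-D3(BJ)/def2-SVP in the gas phase. The remaining level yields a 52.6 kcal/mol barrier in electronic energy above the minimum at the reactant end of the path at ωB97M-V/def2-TZVP//B3LYP-D3(BJ)/def2-SVP in the gas phase.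

The energy of the product minimum is a separate matter. The geometry's own level gives a reaction energy of 28.7 kcal/mol in electronic energy between the minima at the two ends of the path at B3LYP-D3(BJ)/def2-SVP in the gas phase. The single points supply, in turn, a reaction energy of 28.0 kcal/mol in electronic energy between the minima at the two ends of the path at B3LYP/def2-SVP//B3LYP-D3(BJ)/def2-SVP in the gas phase. Next comes a reaction energy of 24.2 kcal/mol in electronic energy between the minima at the two ends of the path at M06-2X/def2-TZVP//B3LYP-D3(BJ)/def2-SVP in the gas phase. The list closes with a reaction energy of 23.7 kcal/mol in electronic energy between the minima at the two ends of the path at ωB97M-V/def2-TZVP//B3LYP-D3(BJ)/def2-SVP in the gas phase.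

The shifts of the barrier against the geometry's own level come in the same order. At B3LYP-D3(BJ)/def2-SVP, in electronic energy, the D3(BJ) dispersion term moves the barrier, counted from the minimum at the reactant end of the path, by 0.0 kcal/mol, which counts as about the same. Going from B3LYP-D3(BJ)/def2-SVP to M06-2X/def2-TZVP//B3LYP-D3(BJ)/def2-SVP, in electronic energy in the gas phase, raises the barrier, counted from the minimum at the reactant end of the path, by 1.6 kcal/mol. Going from B3LYP-D3(BJ)/def2-SVP to ωB97M-V/def2-TZVP//B3LYP-D3(BJ)/def2-SVP, in electronic energy in the gas phase, lowers the barrier, counted from the minimum at the reactant end of the path, by 1.6 kcal/mol.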